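In `C[CH:7]=O.N[C:6](N)=[N:9]O>>C[C:7](=O)[N:9](O)[CH:6](N)N`, the bonds to be made are H7-C6 and C7-N9, the bond to be broken is C7-H7, and C6-N9 drops to a single bond. In this step, as in every member of its class, a carbon-hydrogen bond forms, a carbon-nitrogen bond forms, a carbon-hydrogen bond breaks and a carbon-nitrogen double bond becomes a single bond; the members are steps that start from two molecules, all from a public data set and recomputed here. The class takes in which changing bonds share an atom and leaves out all else in a structure; in size the members go up to 9 non-hydrogen atoms. The aldehyde `C[CH:7]=O` is acetaldehyde: its carbonyl carbon C7 has three neighbours, the methyl carbon, the doubly bonded oxygen and H7. The partner `N[C:6](N)=[N:9]O` is hydroxyguanidine: its central carbon C6 carries two amino groups and the double bond to N9, and it has no hydrogen as drawn. N9 has two neighbours, C6 and the oxygen of a hydroxyl group. At the saddle point the reacting atoms H7, C7, N9 and C6 form a ring of four atoms. The two molecules combine into one, `C[C:7](=O)[N:9](O)[CH:6](N)N`. In it C7 is the carbonyl carbon of an acetyl group on N9, which now bears three groups: that acetyl group, the hydroxyl group and C6. C6 now has four neighbours, namely the former H7, N9 and the two amino groups, and is a saturated carbon. Gas phase, electronic energies, barriers from the separated molecules; the geometries come from B3LYP-D3(BJ)/def2-SVP. From B3LYP-D3(BJ)/def2-SVP to ωB97M-V/def2-TZVP this step's barrier goes from 42.0 kcal/mol to 47.5 kcal/mol: by +5.5 kcal/mol. Eight of ten of the 32 steps of its class computed alike show a move between +3.1 kcal/mol and +6.6 kcal/mol, with a median of +4.4 kcal/mol: this step lies inside that span. An estimate for a next step of the class computed alike: its barrier at B3LYP-D3(BJ)/def2-SVP and the class's median on top, 2.2 kcal/mol either way, for the barrier at ωB97M-V/def2-TZVP; eight of ten or more of the counted steps bear that out. This step's own barriers, 42.0 kcal/mol at B3LYP-D3(BJ)/def2-SVP and 47.5 kcal/mol at ωB97M-V/def2-TZVP, differ by 5.5 kcal/mol; the sum with the median, 46.4 kcal/mol, is 1.1 kcal/mol off, within the allowance. This step is one of the 32 steps counted.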